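Notes to self, written so I can rebuild this from the drawing later. Groups first. In `CS(=O)(=O)[N:3]=[N+:8]=[N-:5]` the chain of three nitrogens runs N3, N8, N5. N3 carries the methylsulfonyl group through its bond to sulfur, and that sulfur holds two oxygens and a methyl group. N8 in the middle carries the formal plus charge, and N5 at the open end carries the formal minus charge and no substituent. In `[CH:2]#[C:7]COC` the triple bond is C7-C2. C7 carries the methoxymethyl group, attached through its methylene carbon, which leads on to an ether oxygen and a methyl group. C2 is the terminal carbon with its one hydrogen.

The reaction as drawn is `CS(=O)(=O)[N:3]=[N+:8]=[N-:5].COC[C:7]#[CH:2]>>COC[c:7]1[n:3](S(C)(=O)=O)[n:8][n:5][cH:2]1`. The step drawn here, read from left to right, is a 1,3-dipolar cycloaddition of an azide to an alkyne.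

Reading the drawing: two bonds form, N3-C7 and N5-C2. The methylsulfonyl group stays on N3 and the methoxymethyl group stays on C7. N3-C7 joins those two atoms, so the two groups end up on neighbouring ring atoms. N5-C2 joins the unsubstituted end of the nitrogen chain to the carbon that keeps its hydrogen. The product as drawn holds a five-membered ring. C7-C2 is drawn as a triple bond in `C#CCOC`, and N8-N5 as a double bond in `CS(=O)(=O)N=[N+]=[N-]`.

Conventions go here, once. Here the level is B3LYP-D3(BJ)/def2-SVP in the gas phase, energies are told in electronic energy and a barrier is measured from the complex of the two partners, save where something else is named. Charges are IAO charges and bond orders are Wiberg bond orders in the IAO basis.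

Now the path, from the reactant end, with eyes on N3, C7, N5 and C2. Where does the transition state lie? The transition state comes at 31% of the stretch of the path in which the bonds change. What do N3-C7 and N5-C2 look like at that point? At 31% of the stretch of the path in which the bonds change, the electronic energy at B3LYP-D3(BJ)/def2-SVP in the gas phase is 19.5 kcal/mol above the complex of the two partners, with N3-C7 at 2.20 Å (bond order 0.26), N5-C2 at 2.13 Å (0.33). How high is the barrier? The climb to this saddle point comes out as a barrier of 19.5 kcal/mol above the complex of the two partners, in electronic energy at B3LYP-D3(BJ)/def2-SVP in the gas phase. Beside it stands a barrier of 23.6 kcal/mol above the complex of the two partners, in electronic energy at ωB97M-V/def2-TZVP//B3LYP-D3(BJ)/def2-SVP in the gas phase.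

Early or late, then? Early or late is judged here by the bond orders: on average the two forming bonds have come 23% of their way at the transition state (early under 40%, late over 60%), which makes it early; the place on the way, in per cent of the stretch, is a second measure. The path runs in one stage.

Then look at N3-C7 and N5-C2 again: at 73% of the stretch of the path in which the bonds change, the electronic energy at B3LYP-D3(BJ)/def2-SVP in the gas phase is 12.9 kcal/mol below the complex of the two partners, with N3-C7 at 1.78 Å (bond order 0.80), N5-C2 at 1.62 Å (0.98). At 73% of that stretch the path is not yet at its end: the energy there lies 46.8 kcal/mol above the minimum at the product end of the path. The calculation gives a reaction energy of -59.7 kcal/mol between the minima at the two ends of the path, in electronic energy at B3LYP-D3(BJ)/def2-SVP in the gas phase.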